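What barrier and what reaction energy does the step `Cc1ccc(C[C:9]#[CH:4])cc1.C[BH:1]C>>Cc1ccc(C/[CH:9]=[CH:4]/[B:1](C)C)cc1` show at each of three levels of theory applied to one set of optimised structures?

The bonds to be made are C4-B1 and C9-H1, and the bond to be broken is B1-H1. As drawn, from left to right, this step is a hydroboration of an alkyne by a free monomeric borane, boron and hydrogen adding to one side over four centres. Reading the labels off the drawing, C4 is the terminal carbon of the triple bond and carries its own hydrogen, while C9 is the inner carbon, joined to the methylene group that links the alkyne to the methyl-substituted benzene ring. B1 carries two methyl groups and the hydrogen atom H1. In the product, B1 stands on C4 and the former H1 stands on C9, and C4-C9 is drawn as a double bond.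

The saddle point and the minima on both sides were optimised at B3LYP-D3(BJ)/def2-SVP in the gas phase. PBE0-D3(BJ)/def2-TZVP and ωB97X-D/6-311+G(d,p) enter as single points on those structures. How high is the saddle point above the complex of the two partners at the level of the optimisation? What reaction energy goes with it? And by how much does each single-point level shift the barrier against that level?

For the energies, what follows is electronic energy at B3LYP-D3(BJ)/def2-SVP in the gas phase wherever nothing else is named, with each barrier counted from the complex of the two partners. Starting from the level of the optimisation, the calculation gives a 5.4 kcal/mol barrier in electronic energy above the complex of the two partners at B3LYP-D3(BJ)/def2-SVP in the gas phase. The step as a whole carries a reaction energy in electronic energy between the minima at the two ends of the path at B3LYP-D3(BJ)/def2-SVP in the gas phase that comes to -48.9 kcal/mol.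

Now the first of the single points. For the same saddle point, the computed result is a 1.4 kcal/mol barrier in electronic energy above the complex of the two partners at PBE0-D3(BJ)/def2-TZVP//B3LYP-D3(BJ)/def2-SVP in the gas phase. The step as a whole carries a reaction energy in electronic energy between the minima at the two ends of the path at PBE0-D3(BJ)/def2-TZVP//B3LYP-D3(BJ)/def2-SVP in the gas phase that comes to -50.6 kcal/mol. Set against B3LYP-D3(BJ)/def2-SVP, PBE0-D3(BJ)/def2-TZVP//B3LYP-D3(BJ)/def2-SVP lowers the barrier, counted from the complex of the two partners, by 4.0 kcal/mol, both in electronic energy in the gas phase.

That leaves the second single point. On the same structures, it yields a 7.4 kcal/mol barrier in electronic energy above the complex of the two partners at ωB97X-D/6-311+G(d,p)//B3LYP-D3(BJ)/def2-SVP in the gas phase. For the step as a whole there is a reaction energy in electronic energy between the minima at the two ends of the path at ωB97X-D/6-311+G(d,p)//B3LYP-D3(BJ)/def2-SVP in the gas phase that comes to -47.0 kcal/mol. Set against B3LYP-D3(BJ)/def2-SVP, ωB97X-D/6-311+G(d,p)//B3LYP-D3(BJ)/def2-SVP raises the barrier, counted from the complex of the two partners, by 2.0 kcal/mol, both in electronic energy in the gas phase.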